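`C[S:5][O:6][C:1](C)(C)[C:9]#[C:7]c1ccccc1`

A: Five atoms make up the ring in which the bonds change at the saddle point: S5, O6, C1, C9 and C7. Here is the step as drawn: `C[S:5][O:6][C:1](C)(C)[C:9]#[C:7]c1ccccc1>>C[S@@:5](=[O:6])[C:7](c1ccccc1)=[C:9]=[C:1](C)C`.

B: Read it off the structures for me. What is joined to what in the reactant?

A: S5 carries a methyl group and O6. O6 is bonded to C1, which bears two methyl groups and C9. C9 is triply bonded to C7, and C7 holds the phenyl ring.

B: And what must change to reach the product?

A: C7-S5 forms and C1-O6 breaks. C7-C9 drops to a double bond, C9-C1 rises to a double bond, and O6-S5 rises to a double bond. In the product, C7 carries the sulfur, the phenyl ring and the link to C9.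

B: Give the step its name.

A: As drawn, from left to right, this step is a [2,3]-sigmatropic rearrangement of a propargylic sulfenate to an allenyl sulfoxide.

B: At which level were the structures found?

A: The saddle point and the minima on both sides were optimised at B3LYP-D3(BJ)/def2-SVP in the gas phase. Every other level is a single point on those geometries.

B: Then the questions are plain. How high is the barrier at the geometry's own level? What do the other levels give for it, and what for the reaction energy?

A: Unless something else is named, an energy here is an electronic energy at B3LYP-D3(BJ)/def2-SVP in the gas phase and a barrier is counted from the reactant at its lowest located minimum. For the saddle point, the calculation finds an 18.8 kcal/mol barrier in electronic energy above the reactant at its lowest located minimum at B3LYP-D3(BJ)/def2-SVP in the gas phase. Beside it stands a reaction energy of 7.5 kcal/mol in electronic energy between the reactant and the product, each at its lowest located minimum at B3LYP-D3(BJ)/def2-SVP in the gas phase.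

B: Now take B3LYP-D3(BJ)/6-31G(d), on those geometries.

A: That single point yields a 17.7 kcal/mol barrier in electronic energy above the reactant at its lowest located minimum at B3LYP-D3(BJ)/6-31G(d)//B3LYP-D3(BJ)/def2-SVP in the gas phase. For the two ends of the step, it yields a reaction energy of 4.6 kcal/mol in electronic energy between the reactant and the product, each at its lowest located minimum at B3LYP-D3(BJ)/6-31G(d)//B3LYP-D3(BJ)/def2-SVP in the gas phase. Set against B3LYP-D3(BJ)/def2-SVP, B3LYP-D3(BJ)/6-31G(d)//B3LYP-D3(BJ)/def2-SVP lowers the barrier, counted from the reactant at its lowest located minimum, by 1.1 kcal/mol; both barriers are in electronic energy in the gas phase.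

B: And the remaining level, M06-2X/def2-TZVP?

A: Here the saddle point stands at a 23.6 kcal/mol barrier in electronic energy above the reactant at its lowest located minimum at M06-2X/def2-TZVP//B3LYP-D3(BJ)/def2-SVP in the gas phase. The two ends of the step are separated by a reaction energy of 2.2 kcal/mol in electronic energy between the reactant and the product, each at its lowest located minimum at M06-2X/def2-TZVP//B3LYP-D3(BJ)/def2-SVP in the gas phase. Set against B3LYP-D3(BJ)/def2-SVP, M06-2X/def2-TZVP//B3LYP-D3(BJ)/def2-SVP raises the barrier, counted from the reactant at its lowest located minimum, by 4.8 kcal/mol; both barriers are in electronic energy in the gas phase. By experiment this kind of rearrangement runs downhill, even where a calculation makes it uphill: in solution, propargylic sulfenates as a rule turn wholly into the allenyl sulfoxides.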